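`[H]/N=[CH:1]\[CH2:9][C:4](C(N)=O)=[O:3]`

Take the ring of four reacting atoms at the saddle point, C1, C9, C4 and O3, and keep your eye on those atoms as you read the reaction: `[H]/N=[CH:1]\[CH2:9][C:4](C(N)=O)=[O:3]>>[H]/N=[CH:1]\[O:3][C:4](C(N)=O)=[CH2:9]`. Sorted by what happens to the bonds, this step stands with steps that start from one molecule, from two public data sets, recomputed at one level, in which likewise a carbon-oxygen bond forms, a carbon-carbon bond breaks, a carbon-carbon single bond becomes a double bond and a carbon-oxygen double bond becomes a single bond. Of a structure only the changing bonds, and which of them have an atom in common, decide on membership; 10 non-hydrogen atoms is the largest member's size. What do you have on the left? A single open-chain molecule. And where do the four atoms sit in that chain? At one end stands C1, an imine carbon that carries one hydrogen and a double bond to a nitrogen, and that nitrogen carries a hydrogen of its own. C1 is joined to C9, a methylene carbon with two hydrogens. C9 is joined to C4, the carbon of a ketone, and the oxygen of that ketone is O3. The third neighbour of C4 is the carbonyl carbon of a primary amide group. Which bonds change? C1-O3 forms and C1-C9 breaks. C4-C9 rises to a double bond, and C4-O3 drops to a single bond. What is new on the right? O3 now bridges C1 and C4, and C9 is a methylene end on C4. B3LYP-D3(BJ)/def2-SVP for energies, geometries and harmonic frequencies alike, an ideal gas at 298.15 K and 1 atm; in this class one molecule passes through the saddle point, and barriers count from the minimum at the reactant end of the path. Three terms lead from the electronic barrier to the free energy of activation: zero-point energy, thermal enthalpy, and minus the temperature times the entropy, each as a change. For this step the calculation gives 69.0 kcal/mol in electronic energy and 65.8 kcal/mol in free energy: its correction is -3.2 kcal/mol. Over 244 counted steps of the class: a median correction of -1.8 kcal/mol, -3.2 kcal/mol to -0.4 kcal/mol for four in five; this step's correction lies at the lower end of that range. Taking 1.8 kcal/mol off the electronic barrier of each of these steps gave the one in free energy to within 1.4 kcal/mol in at least four cases in five: the margin to keep. 69.0 kcal/mol less 1.8 kcal/mol leaves 67.2 kcal/mol; computed: 65.8 kcal/mol; the gap, 1.4 kcal/mol, lies inside the margin.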